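Study note on one ring closure. The forecaster could see the structures, the bonds that change, the level, the medium and what was asked, and it could see no number of the calculation. The step as drawn:

`O=[N+]([O-])c1n(c(nc1)C)CC[N:2](Cc1c([n+]([O-])on1)C)CCC[CH2:6][Br:4]>>C(c1c([n+](on1)[O-])C)[N+:2]1(CCn2c(ncc2[N+](=O)[O-])C)[CH2:6]CCC1.[Br-:4]`

The step is a ring closure in which an amine drives out bromide from its own chain.

Reading the drawing: N2 carries three groups, an ethyl link to a nitroimidazole ring, a methylene link to a furoxan ring, and a four-carbon chain whose terminal carbon C6 bears Br4. N2-C6 forms and C6-Br4 breaks. The product has a five-membered ring with a positive nitrogen in it, and bromide stands apart as an anion.

The forecaster reasoned that a neutral reactant would become a separated cation and anion. It thought this charge separation would be the main cost in the gas phase. The forecaster judged that the four-carbon tether would help, since the chain could reach a near-linear arrangement of N2, C6 and Br4. It argued that the two substituents on nitrogen would weaken it as a nucleophile and raise the barrier. The forecaster expected the polar heterocycles to stabilise the developing ion pair, and it thought weak contacts between the departing bromide and ring and methylene hydrogens would offset much of the penalty. The forecaster reasoned that charge separation would demand bond formation at N2-C6 before bromide could leave. It expected a stretched C6-Br4 bond at the saddle point. The forecaster concluded with one figure for the barrier and one length for each changing bond.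

Now for the calculation. Behind both energies and geometries stands OrbMol v2 (a neural network potential). The zero is the starting minimum, in gas-phase electronic energy.

How high is the step? The calculation arrives at a barrier of 30.1 kcal/mol. The blind guess of 24.0 kcal/mol for the barrier was 6.1 kcal/mol too low. For the whole step there is a reaction energy of 2.1 kcal/mol, from start to end of the path, the products lying together as an ion pair. The barrier rests on one initial conformer.

Next, the bonds themselves. The bond orders are Wiberg values, computed with GFN2-xTB. The saddle point shows an N2-C6 bond order of 0.36 at the saddle and a C6-Br4 bond order of 0.51.

Take the breaking bond: the reactant has C6-Br4 of length 1.95 Å at the reactant end, and the computed saddle point has C6-Br4 measuring 2.55 Å at the saddle. The forecast of 2.55 Å for C6-Br4 proved right to the printed digit.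

On the forming bond, the product has N2-C6 of length 1.52 Å in the path's last minimum. The saddle point has N2-C6 of length 1.98 Å at the transition state. The forecast of 2.08 Å for N2-C6 came out 0.10 Å too long. The potential imitates ωB97M-V with def2-TZVPD. The reaction energy is uphill only because nothing solvates the ions in the gas phase: in a polar solvent such a ring closure runs downhill, to the ammonium salt.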